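`COC(=O)[N-:2]/[N+:6](C)=[N:7]/C.FC(F)(F)[C:4]#[CH:1]>>COC(=O)[N:2]1[N:6](C)[N:7](C)[C:4](C(F)(F)F)=[CH:1]1`

`COC(=O)[N-:2]/[N+:6](C)=[N:7]/C.CO[C:4]#[CH:1]>>COC(=O)[N:2]1[N:6](C)[N:7](C)[C:4](OC)=[CH:1]1`

The pair shown is made of two reactions of a single class: from left to right as drawn, a 1,3-dipolar cycloaddition of an azimine to an alkyne each time.

On the left-hand side of both the trifluoromethyl member and the methoxy member stands the same azimine, a chain of the three nitrogen atoms N2, N6 and N7. N2 carries the methoxycarbonyl group and a formal negative charge, N6 carries a methyl group and a formal positive charge, and N7 carries a methyl group; N6 and N7 are joined by a double bond. The second molecule on the left-hand side is a terminal alkyne, with a triple bond between C4 and C1, the carbon that bears hydrogen. The right-hand side of each reaction is one molecule, a ring of five atoms running N2, N6, N7, C4, C1 and back to N2, and the formal charges are gone. Two bonds form, N7-C4 and N2-C1, and they close the ring. N7-N6 drops to a single bond, and C4-C1 drops from a triple to a double bond. Both of these pairs of atoms stay bonded, so no connection between atoms is lost. The one group that is changed stands on C4: a trifluoromethyl group in the trifluoromethyl member, and a methoxy group, bound through its oxygen, in the methoxy member. On the left-hand side it sits directly on the alkyne carbon C4, and on the right-hand side directly on the ring carbon C4, an atom whose bonds change on going from one side to the other.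

The structures of reactants and products were optimised once, at B3LYP-D3(BJ)/def2-SVP, and both levels use them; what is compared throughout is the electronic reaction energy in the gas phase; for both members the reaction energy is taken between the separate, relaxed molecules of the two sides, right-hand side less left-hand side; reaction energies are ranked with their signs, the more negative being the lower, and not ranked at 1.0 kcal/mol or less apart. The trifluoromethyl member's reaction energy at B3LYP-D3(BJ)/def2-SVP amounts to -71.1 kcal/mol, the methoxy member's to -73.6 kcal/mol: the methoxy member is lower in reaction energy by 2.5 kcal/mol. At ωB97M-V/def2-TZVP, -68.9 kcal/mol is computed as the reaction energy of the trifluoromethyl member, -73.1 kcal/mol as that of the methoxy member; the two differ by 4.2 kcal/mol, with the methoxy member the lower. Run the methoxy member's reaction forwards and the trifluoromethyl member's backwards, on paper: the energy of that exchange is the methoxy member's reaction energy less the trifluoromethyl member's. From B3LYP-D3(BJ)/def2-SVP to ωB97M-V/def2-TZVP, +2.2 kcal/mol is the shift of the trifluoromethyl member's reaction energy and +0.5 kcal/mol that of the methoxy member's; the difference reads -2.5 kcal/mol at B3LYP-D3(BJ)/def2-SVP and -4.2 kcal/mol at ωB97M-V/def2-TZVP and so changes by 1.7 kcal/mol. The count for this class covers 570 pairs built from 377 reactions: 1.1 kcal/mol is the median size of a difference's change, 1.6 kcal/mol that of a reaction energy's shift; in eight pairs out of ten the change is 2.0 kcal/mol or less; a lower member is named at B3LYP-D3(BJ)/def2-SVP in 447 pairs; at ωB97M-V/def2-TZVP that member stays lower in 417, gives way in 1, and the call is too close in 29; this pair is part of that count. On a further pair from this class, no correction is applied: the difference at B3LYP-D3(BJ)/def2-SVP is taken over at ωB97M-V/def2-TZVP, and eight times out of ten that misses by 2.0 kcal/mol or less; of the 447 ranked pairs the ranking survives in 417; for a single reaction energy the median shift is 1.6 kcal/mol, above the difference's 1.1 kcal/mol yet under two times that; whether either level is right in itself, these counts do not say. In this pair the difference changes by 1.7 kcal/mol, within the rule's 2.0 kcal/mol; the ranking is the same both times: the methoxy member lies lower at B3LYP-D3(BJ)/def2-SVP and at ωB97M-V/def2-TZVP.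

How often such an estimate holds was counted on some computed cases of the class; for further cases it may hold less often.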